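The bonds to be made and broken are read from the reaction as drawn, `[CH:1]#[N+:2][NH-:7].C[C:4]#[C:8]CO>>C[c:4]1[nH:7][n:2][cH:1][c:8]1CO`: C1-C8 and N7-C4 are new on the product side, and the triple bonds between C1 and N2 and between C8 and C4 are gone from it. The step drawn here, read from left to right, is a 1,3-dipolar cycloaddition of a nitrile imine to an alkyne. The nitrile imine `[CH:1]#[N+:2][NH-:7]` is a chain of three heavy atoms: C1 bears one hydrogen, N2 carries the formal positive charge, and N7 bears one hydrogen and the formal negative charge. The alkyne `C[C:4]#[C:8]CO` has a methyl group on C4 and a hydroxymethyl group on C8. The product `C[c:4]1[nH:7][n:2][cH:1][c:8]1CO` is one neutral molecule, a pyrazole, whose five-membered ring runs through C1, N2, N7, C4 and C8, and the formal charges of the nitrile imine are absent from it. The methyl group stands on the ring carbon next to N7, and the hydroxymethyl group stands on the ring carbon next to C1. The geometries, the harmonic frequencies and the energies all come from one level, B3LYP-D3(BJ)/def2-SVP in the gas phase; the class is one in which two molecules become one; both reaction energies are taken between the separate, relaxed molecules of the two sides, the reactant side's energy being taken off the product side's; 298.15 K, every species an ideal gas at 1 atm. This step's reaction energy is -109.6 kcal/mol in electronic energy and -88.6 kcal/mol in free energy: a correction of +21.0 kcal/mol. The entropy term alone comes to +16.0 kcal/mol: the product is one molecule where two moved and turned freely, and that motion is now vibration; beside the entropy term stands +5.0 kcal/mol of zero-point energy and thermal enthalpy. Over all 22,021 computed steps in which two molecules become one, whatever their class, none larger than 28 non-hydrogen atoms, the corrections have their median at +18.1 kcal/mol; +16.1 kcal/mol to +19.7 kcal/mol holds four in five; for a similar step of a class not counted here: add 18.1 kcal/mol to its electronic reaction energy; margin 2.0 kcal/mol. The margin is too narrow for some kinds of joining, though, whose correction is only about 15 kcal/mol. Narrowed to this class (384 counted steps) the median correction is +20.0 kcal/mol and four in five fall between +18.5 kcal/mol and +21.5 kcal/mol; this step lies inside that range. To estimate the reaction energy in free energy of a further step of this class, add 20.0 kcal/mol to its electronic reaction energy and allow 1.5 kcal/mol (how far that range reaches from its median); such a margin covers the correction alone and says nothing of how accurate either reaction energy is. On this step the coarser rule gives -91.5 kcal/mol against -88.6 kcal/mol computed: 2.9 kcal/mol apart, outside the coarser rule's margin of 2.0 kcal/mol. The class's rule on this step: -109.6 kcal/mol plus 20.0 kcal/mol gives -89.6 kcal/mol, 1.0 kcal/mol from the computed -88.6 kcal/mol, inside the class's margin of 1.5 kcal/mol; the nearer estimate is the class's.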